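Which bonds have to be made and broken can be read from the reaction as drawn: `[CH2:5]=[S+:7][O-:9].c1cncc([C:8]#[CH:4])c1>>c1cncc([C:8]2=[CH:4][CH2:5][S:7][O:9]2)c1`. As drawn, from left to right, this step is a 1,3-dipolar cycloaddition of a sulfine (a thiocarbonyl oxide) to an alkyne. Two bonds have to be made, C5-C4 and O9-C8, and neither molecule loses an atom: every atom of both is present in the single product. No bond breaks outright. C5-S7 drops to a single bond, and C4-C8 goes from the triple bond of the alkyne to a double bond. The sulfine is a chain of three heavy atoms. C5 is a methylene end, double-bonded to S7; S7 carries the formal positive charge and has O9 as its other neighbour; O9 carries the formal negative charge and is bonded to nothing else. The two ends of this chain, C5 and O9, take up the new bonds, and S7 in the middle gains no new partner. The alkyne has two different ends. C4 is the terminal carbon and bears one hydrogen. C8 bears the pyridine ring, joined through a ring carbon that is separated from the ring nitrogen by one further ring carbon. As drawn, the methylene end bonds to the hydrogen-bearing C4, and O9 bonds to the ring-bearing C8. The product has a new five-membered ring, closed by those two bonds, and no formal charge remains. C8 now bears O9 and the pyridine ring, C4 keeps its hydrogen, C5 is a ring methylene, and S7, uncharged, is bonded to C5 and O9. Electronic energies in the gas phase, barriers from the separated molecules; both levels on geometries from B3LYP-D3(BJ)/def2-SVP. +0.9 kcal/mol: by so much this step's barrier moves from M06-2X/def2-TZVP, 19.9 kcal/mol, to ωB97M-V/def2-TZVP, 20.8 kcal/mol. That move has a median of -0.5 kcal/mol in its class (511 steps computed alike) and runs from -1.1 kcal/mol to +0.2 kcal/mol in eight of ten: this step lies over the upper end of that span. Between M06-2X/def2-TZVP and ωB97M-V/def2-TZVP the class's median move is small, -0.5 kcal/mol: on a next step of this class computed alike it is the allowance that counts: 0.7 kcal/mol around the barrier at M06-2X/def2-TZVP with the median added, as in eight of ten or more of these steps. This step's own sum, 19.4 kcal/mol, misses its barrier at ωB97M-V/def2-TZVP by 1.4 kcal/mol: more than the allowance.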